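How much of the new ring is actually in place at the saddle point? Start from what is drawn. The step runs `[CH:6]#[N+:5][S-:4].FC(F)(F)[C:3]#[N:8]>>FC(F)(F)[c:3]1[s:4][n:5][cH:6][n:8]1`. The step drawn here, read from left to right, is a 1,3-dipolar cycloaddition of a nitrile sulfide to a nitrile. Partner A is `[CH:6]#[N+:5][S-:4]`, which bears S4, N5 and C6, and partner B is `[N:8]#[C:3]C(F)(F)F`, which bears C3 and N8.

In partner A, C6 carries a hydrogen and is drawn triply bonded to N5, which bears the positive formal charge; S4, at the other end, bears the negative one. In partner B, C3 is drawn triply bonded to N8 and carries the trifluoromethyl group. The product is a five-membered ring. Reading round it, S4 is joined to N5, N5 to C6, C6 to N8, N8 to C3, and C3 back to S4. Two bonds have to form, C6-N8 and S4-C3, and each joins an end of partner A to an end of partner B.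

Several things have to be known. How long are the new contacts at the saddle point? How much bond is in them? Is one further on than the other? What has become of the two triple bonds? Which way has charge moved, and what does each partner pay in bending? The height of the barrier comes after those.

Lengths can be settled straight away. The saddle point shows C6-N8 at 2.19 Å and S4-C3 at 2.58 Å at the transition state. The product structure has a C6-N8 distance of 1.37 Å at the product end of the path and an S4-C3 distance of 1.74 Å.

A length is one gauge; a bond order is another. The bond orders are of Wiberg's kind, in the IAO basis and the charges are IAO charges, at B3LYP-D3(BJ)/def2-SVP. The new contacts stand as C6-N8 with a bond order of 0.24 at the transition state and S4-C3 with a bond order of 0.26. Measured against the whole change, C6-N8 has made 18% of its change in bond order, and S4-C3 has made 21% of its change in bond order. Is either bond further on? S4-C3 and C6-N8 are about equally far along at the transition state. The calculation assigns the structure a synchronicity of 0.94 at the transition state. And the triple bonds of the reactants? The same structure has C6-N5 with a bond order of 2.32 at the transition state and N8-C3 with a bond order of 2.63.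

Where does this point lie between the two ends? The saddle point is early. Does the path pause anywhere? Along the path the bonds change in one stage.

Which way has charge moved by then? Partner A has given up 0.14 e of charge at the transition state, and partner B has taken up 0.14 e of charge at the transition state.

Now the energies. Energies are given in electronic energy at ωB97M-V/def2-TZVP//B3LYP-D3(BJ)/def2-SVP in the gas phase, unless something else is named, and a barrier is counted from the separated molecules. What does the bending cost each partner? The electronic distortion energy of partner A at B3LYP-D3(BJ)/def2-SVP in the gas phase, 12.3 kcal/mol, is larger than that of partner B, 6.1 kcal/mol. What do the bent partners get back from each other? The two meet with an electronic interaction energy of -17.3 kcal/mol between the two distorted partners at the transition state at B3LYP-D3(BJ)/def2-SVP in the gas phase.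

How high is the climb, then? The calculation gives a barrier of 4.0 kcal/mol in electronic energy above the separated molecules at ωB97M-V/def2-TZVP//B3LYP-D3(BJ)/def2-SVP in the gas phase. And where does the step end? The ring comes out with a reaction energy of -67.0 kcal/mol in electronic energy between the separate, relaxed molecules of the two sides at ωB97M-V/def2-TZVP//B3LYP-D3(BJ)/def2-SVP in the gas phase.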